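A: Start with what is drawn: `COC[C-:4]([N+:10](C)=[CH2:3])[CH:1]=[C:7](C)[CH3:8]>>COC/[C:4]([N:10](C)[CH3:3])=[CH:1]/[C:7](C)=[CH2:8]`. C4 carries the methoxymethyl group and is bonded to N10 and to C1. N10 carries a methyl group and the methylene carbon C3. C1 is joined to C7, which bears two methyl groups, and one of these is C8.

B: And the charges as drawn?

A: The reactant has a formal positive charge on N10 and a formal negative charge on C4. The product has neither.

B: Which bonds must change?

A: H8 sits on C8 in the reactant and on C3 in the product, so H8-C3 forms and H8-C8 breaks. C8-C7 rises to a double bond, and so does C1-C4. C7-C1 drops to a single bond, and so does N10-C3.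

A: As drawn, from left to right, this step is a [1,6] shift of hydrogen from a methyl group, cis to the dipole on the far carbon of the vinyl group, to the methylene end of a vinyl azomethine ylide, giving an N-methyl-1-aminodiene.

B: Where were the structures found?

A: The saddle point and the minima on both sides were optimised at B3LYP-D3(BJ)/def2-SVP. Every other level here is a single point on those structures.

B: Then three questions stay open. How high is the saddle point above the reactant, what is the reaction energy, and how far do these numbers differ from level to level?

A: Unless the sentence names something else, read every energy as electronic energy at B3LYP-D3(BJ)/def2-SVP in the gas phase and every barrier as measured from the reactant at its lowest located minimum.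

B: Begin with the level of the geometry.

A: For this hydrogen shift the calculation finds a barrier that comes to 6.5 kcal/mol above the reactant at its lowest located minimum, in electronic energy at B3LYP-D3(BJ)/def2-SVP in the gas phase. The step as a whole has a reaction energy that comes to -18.6 kcal/mol between the reactant and the product, each at its lowest located minimum, in electronic energy at B3LYP-D3(BJ)/def2-SVP in the gas phase.

B: Now M06-2X/6-31G(d). What does the saddle point cost there?

A: This single point gives a barrier that comes to 7.6 kcal/mol above the reactant at its lowest located minimum, in electronic energy at M06-2X/6-31G(d)//B3LYP-D3(BJ)/def2-SVP in the gas phase. For the whole step it gives a reaction energy that comes to -22.2 kcal/mol between the reactant and the product, each at its lowest located minimum, in electronic energy at M06-2X/6-31G(d)//B3LYP-D3(BJ)/def2-SVP in the gas phase. Going from B3LYP-D3(BJ)/def2-SVP to M06-2X/6-31G(d)//B3LYP-D3(BJ)/def2-SVP, in electronic energy in the gas phase, raises the barrier, counted from the reactant at its lowest located minimum, by 1.1 kcal/mol.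

B: Keep the same functional and take the basis set M06-2X/6-311+G(d,p) names. What comes out?

A: The saddle point stands at a barrier that comes to 8.8 kcal/mol above the reactant at its lowest located minimum, in electronic energy at M06-2X/6-311+G(d,p)//B3LYP-D3(BJ)/def2-SVP in the gas phase. The step as a whole has a reaction energy that comes to -21.5 kcal/mol between the reactant and the product, each at its lowest located minimum, in electronic energy at M06-2X/6-311+G(d,p)//B3LYP-D3(BJ)/def2-SVP in the gas phase. Going from B3LYP-D3(BJ)/def2-SVP to M06-2X/6-311+G(d,p)//B3LYP-D3(BJ)/def2-SVP, in electronic energy in the gas phase, raises the barrier, counted from the reactant at its lowest located minimum, by 2.3 kcal/mol.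

B: One level remains, ωB97X-D/6-311+G(d,p).

A: On the same structures the calculation arrives at a barrier that comes to 7.5 kcal/mol above the reactant at its lowest located minimum, in electronic energy at ωB97X-D/6-311+G(d,p)//B3LYP-D3(BJ)/def2-SVP in the gas phase. For the whole step it arrives at a reaction energy that comes to -22.3 kcal/mol between the reactant and the product, each at its lowest located minimum, in electronic energy at ωB97X-D/6-311+G(d,p)//B3LYP-D3(BJ)/def2-SVP in the gas phase.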